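The case under discussion is the step `S(c1cc2C[C@@H]3[C@H]4C(C5(CC[C@]4(c2[c:1]c1OC[CH:9]=[CH2:4])C#N)OCCO5)=CO3)c1ccccc1>>C1=C2[C@@H]3[C@@H](Cc4c([C@]3(C#N)CCC32OCCO3)[c:1]2c(OC[CH:9][CH2:4]2)c(c4)Sc2ccccc2)O1`. In the reactant as drawn, C1 is the carbon of the aromatic ring that bears the unpaired electron. One of its two ring neighbours carries the allyloxy chain, and the other carries the quaternary carbon with the cyano group. A phenylthio group occupies the ring position next to the oxygen-bearing carbon. Within the chain, the oxygen is joined to a methylene group, which is joined to C9, and C9 is doubly bonded to the terminal methylene carbon C4.

In kind, the step is a six-membered ring closure by an aryl radical on an allyl group.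

As drawn, one bond forms, C4-C1, and none breaks; C4-C9 falls to a single bond, and in the product C9 carries the unpaired electron. The structures leave two questions of geometry open. How close are C4 and C1 in the transition structure, and how far has the C4-C9 double bond stretched there? The reactant provides the reference, with a C4-C9 length of 1.32 Å in the path's first minimum. The calculation then finds C4-C1 at 2.27 Å in the transition structure and a C4-C9 distance of 1.35 Å at the saddle. The closed ring has C4-C1 at 1.52 Å at the product end, with C4-C9 of length 1.49 Å at the path's end.

What remains is energetic: how high is the barrier to this closure, and where does the step finish? Both geometries and energies rest on OrbMol v2, a neural network potential. For this step, barriers start from the path's first minimum, in gas-phase free energy (Grimme's treatment of low modes, at 298 K and 1 atm). The closure faces a barrier of 9.1 kcal/mol. The step as a whole has a reaction energy of -27.7 kcal/mol from the first minimum to the last. A single initial conformer underlies the barrier. The potential was fitted to ωB97M-V with def2-TZVPD.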